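Which bonds does the step `N#CC[C:3]#[C:5][CH2:2][O:1][S:4]c1ccccc1>>N#CC[C:3](=[C:5]=[CH2:2])[S@:4](c1ccccc1)=[O:1]` make and break, and what barrier does the calculation give it? C3-S4 has to be made and C2-O1 has to be broken. The step drawn here, read from left to right, is a [2,3]-sigmatropic rearrangement of a propargylic sulfenate to an allenyl sulfoxide. The reactant is an open chain with a phenyl group on S4. O1 links S4 to the methylene carbon C2, and C2 is bonded to C5, one end of the carbon-carbon triple bond C3-C5. The other end of that triple bond, C3, carries a cyanomethyl group. In the product S4 bears the phenyl group, the new bond to C3 and a double bond to O1, and it is drawn with a defined configuration. C3-C5, a triple bond in the reactant, is a double bond here, and C5-C2 rises to a double bond, which leaves C2 as a terminal methylene end of the allene. O1-S4 is the bond that rises to a double bond at sulfur. At the saddle point the reacting atoms form a ring of five atoms. Barriers from the reactant at its lowest located minimum, in electronic energy, in the gas phase, on geometries optimised at B3LYP-D3(BJ)/def2-SVP. 20.5 kcal/mol at B3LYP-D3(BJ)/def2-SVP, 14.9 kcal/mol at B3LYP-D3(BJ)/def2-TZVP: this step's barrier moves by -5.6 kcal/mol between the two. In its class the 138 steps computed alike have a median move of -5.2 kcal/mol; the middle eight tenths reach from -6.1 kcal/mol to -4.3 kcal/mol: this step lies inside that span. For a next step computed alike, put the B3LYP-D3(BJ)/def2-TZVP barrier at the B3LYP-D3(BJ)/def2-SVP barrier plus the class's median, allowance 0.9 kcal/mol: in eight of ten cases or more a counted step stayed within the allowance. By themselves this step's two barriers differ by 5.6 kcal/mol; the class's median added gives a sum of 15.3 kcal/mol, 0.4 kcal/mol away: within the allowance. This step does not belong to the 138 steps counted.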